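I start from `C/[N+:3]([CH2-:8])=[CH:5]/[C:9](C)=O.C/[CH:4]=[N:6]/C>>C[N:3]1[CH2:8][N:6](C)[C@@H:4](C)[C@H:5]1[C:9](C)=O`. Two bonds have to form: C5-C4 and C8-N6. I find no bond that breaks in the drawing. C4-N6 and N3-C5 each drop to a single bond. The step drawn here, read from left to right, is a 1,3-dipolar cycloaddition of an azomethine ylide to an imine. Partner A is `[CH2-:8]/[N+:3](C)=[CH:5]\[C:9](C)=O`, which bears N3, C5, C8 and C9, and partner B is `C/[CH:4]=[N:6]/C`, which bears C4 and N6.

Now the groups. C5 carries a carbonyl group through C9, and C4 carries a methyl group. C8 is a methylene end with the negative formal charge, and N3 holds the positive one. N3 and N6 each bear a methyl group. The product is a five-membered ring. I ask three things. Which new bond comes first? Which partner gives electrons? What does it cost to bend each partner into shape?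

I take the exo transition state, with the C9 carbonyl group s-cis to the N3-C5 double bond, and begin with its geometry. It has C5-C4 at 3.07 Å and C8-N6 at 1.92 Å at the transition state. The new ring closes with C5-C4 at 1.56 Å at the product end of the path and C8-N6 at 1.45 Å.

Lengths alone leave me short, so I turn to bond orders. By bond order is meant the Wiberg bond order in the IAO basis, by charge the IAO charge, at B3LYP-D3(BJ)/def2-SVP. How far has each new bond come? The bond order of C5-C4 at the transition state, 0.12, is smaller than that of C8-N6, 0.47. C5-C4 stands at 13% of its change in bond order at the transition state, and C8-N6 stands at 46% of its change in bond order. Along the path C8-N6 changes before C5-C4. The path runs in two stages through a single transition state, with no minimum between them. The saddle point is early. What about the old bonds around the reacting atoms? I read a C4-N6 bond order of 1.62 at the transition state, a C8-N3 bond order of 1.33 and a C5-C9 bond order of 1.34.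

Next, the electrons. Partner B has given up 0.07 e of charge at the transition state, and partner A has taken up 0.07 e of charge at the transition state.

Now I need energies. Unless something else is named, barriers are counted from the separated molecules and given in free energy (low modes after Grimme, 1 M), in the gas phase, at ωB97X-D/def2-TZVP//B3LYP-D3(BJ)/def2-SVP. I take the bending cost now: the electronic distortion energy of partner A at B3LYP-D3(BJ)/def2-SVP in the gas phase, 10.9 kcal/mol, is larger than that of partner B, 5.3 kcal/mol. Once bent, the partners feel an electronic interaction energy of -14.6 kcal/mol between the two distorted partners at the transition state at B3LYP-D3(BJ)/def2-SVP in the gas phase. How high is the climb? The calculation gives a 20.7 kcal/mol barrier at ωB97X-D/def2-TZVP//B3LYP-D3(BJ)/def2-SVP in the gas phase, in free energy (low modes after Grimme, 1 M), above the separated molecules. And where does the step end? I land at a reaction energy of -26.8 kcal/mol at ωB97X-D/def2-TZVP//B3LYP-D3(BJ)/def2-SVP in the gas phase, in free energy (low modes after Grimme, 1 M), between the separate, relaxed molecules of the two sides.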